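I start with what is drawn. There are two reactions, and I write out both. The 4-fluorobenzyl member is `[Cl-:1].C[N+:8](C)(C)[CH2:2]c1ccc(F)cc1>>Fc1ccc([CH2:2][Cl:1])cc1.C[N:8](C)C`. The ethyl member is `[Cl-:1].C[CH2:2][N+:8](C)(C)C>>C[CH2:2][Cl:1].C[N:8](C)C`. Chloride, Cl1, is the same in both. The cation differs: `C[N+:8](C)(C)[CH2:2]c1ccc(F)cc1` on one side, `C[CH2:2][N+:8](C)(C)C` on the other. Each cation has N8 with a formal positive charge and three methyl groups. That much is shared. C2 is the carbon joined to N8, and the group on N8 is what varies. Cl1-C2 forms. C2-N8 breaks. N8 leaves as the neutral amine `CN(C)C`. I count one step in each member, with one bond made and one bond broken.

Where does the change sit? C2 is the atom where both bonds change. The neighbour of C2 in the ethyl member is a methyl carbon. The neighbour of C2 in the other member is a carbon of the fluorine-bearing ring. The fluorine sits at the para position of that ring, away from C2. So the change stands next to a reacting atom.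

What would such a neighbour do? The forecaster reasoned that the pi system of the ring would conjugate with C2 at the transition state. It expected the para fluorine to trim that help only slightly. The forecaster thought a methyl group on C2 would offer nothing of the kind. The forecaster concluded that the 4-fluorobenzyl member would have the lower barrier. It guessed a size for the gap as well.

Energies are given in electronic energy at ωB97M-V/def2-TZVP//B3LYP-D3(BJ)/ma-def2-SVP (with p functions on hydrogen) in a conductor-like polarizable continuum model of acetonitrile and a barrier is counted from the separated molecules, unless something else is named; the geometries were optimised in that medium too. The blind forecast that the 4-fluorobenzyl member would have the lower barrier holds: the barrier in electronic energy above the separated molecules at ωB97M-V/def2-TZVP//B3LYP-D3(BJ)/ma-def2-SVP (with p functions on hydrogen) in a conductor-like polarizable continuum model of acetonitrile for the ethyl member, 34.1 kcal/mol, is higher than that for the 4-fluorobenzyl member, 29.1 kcal/mol. The barrier in electronic energy above the separated molecules at ωB97M-V/def2-TZVP//B3LYP-D3(BJ)/ma-def2-SVP (with p functions on hydrogen) in a conductor-like polarizable continuum model of acetonitrile of the 4-fluorobenzyl member lies 5.0 kcal/mol below that of the ethyl member. The blind forecast of 4.0 kcal/mol for the gap by which the 4-fluorobenzyl member would lie below the other, both barriers taken in electronic energy above the separated molecules at ωB97M-V/def2-TZVP//B3LYP-D3(BJ)/ma-def2-SVP (with p functions on hydrogen) in a conductor-like polarizable continuum model of acetonitrile, came out 1.0 kcal/mol too small, which counts as a hit.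

Now the transition states, one member beside the other. The changed group hangs on C2. C2-N8 is the bond I ask about now. In the optimised structures, C2-N8 at the transition state of the 4-fluorobenzyl member, 2.43 Å, is longer than that bond at the transition state of the ethyl member, 2.33 Å. I pin down my terms for the charges: by bond order is meant the Wiberg bond order in the IAO basis, by charge the IAO charge, at B3LYP-D3(BJ)/ma-def2-SVP (with p functions on hydrogen). Now the side of the incoming chloride. The two members are about the same in the Cl1-C2 distance and the charge on N8, all at the transition state. Two reacting atoms remain. C2 is the atom that carries the change: the charge on C2 at the transition state of the ethyl member, -0.06 e, is more positive than that at the transition state of the 4-fluorobenzyl member, -0.10 e. I read Cl1 the same way: the charge on Cl1 at the transition state of the ethyl member, -0.61 e, is more negative than that at the transition state of the 4-fluorobenzyl member, -0.58 e. Where does each saddle point stand on its path? The transition state is late in both members. Where does the step end? The reaction energy in electronic energy between the separate, relaxed molecules of the two sides at ωB97M-V/def2-TZVP//B3LYP-D3(BJ)/ma-def2-SVP (with p functions on hydrogen) in a conductor-like polarizable continuum model of acetonitrile for the ethyl member, 19.6 kcal/mol, and that for the 4-fluorobenzyl member, 19.8 kcal/mol, are about the same. I also check the barriers from the method that made the geometries: the barrier in electronic energy above the separated molecules at B3LYP-D3(BJ)/ma-def2-SVP (with p functions on hydrogen) in a conductor-like polarizable continuum model of acetonitrile for the ethyl member, 34.6 kcal/mol, is higher than that for the 4-fluorobenzyl member, 28.1 kcal/mol.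

How does the barrier go with the C2-N8 distance at the transition state?

In this pair the lower barrier in electronic energy above the separated molecules at ωB97M-V/def2-TZVP//B3LYP-D3(BJ)/ma-def2-SVP (with p functions on hydrogen) in a conductor-like polarizable continuum model of acetonitrile goes with the longer C2-N8 distance at the transition state.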